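The forecaster saw the two structures, the bonds that change, the level of theory, the medium and the question, and it saw no number of the calculation. The step drawn here, read from left to right, is a [2+2] cycloaddition of two ketenes to a 4-alkylidene beta-lactone (the diketene type). Partner A is `COC=[C:9]=[O:3]`, which bears O3 and C9, and partner B is `O=[C:4]=[CH:8]C(F)(F)F`, which bears C4 and C8. As drawn, C9 and C4 are each the central carbon of a cumulated system. Partner A has its methoxy group on the carbon next to C9, and partner B has its trifluoromethyl group on C8. The product holds a four-membered lactone ring. Two bonds form, C8-C9 and C4-O3. C8-C4 drops to a single bond, and C9-O3 drops to a single bond.

The forecaster reasoned from the substituents. It thought that the trifluoromethyl group would drain electron density from partner B. It expected C4 to become strongly electrophilic and C8 to be a poor nucleophile. The forecaster argued that the methoxy group should push density into the cumulated system of partner A and enrich O3. It concluded that O3 would attack C4, with the C8-C9 closure trailing behind. One would then expect a short C4-O3 distance at the transition state and a long C8-C9 distance. The forecaster thought that this push-pull pairing should ease the barrier. It also reasoned that the strong electrophile should compensate for the weak carbon nucleophile. The forecaster argued that one bond would be advanced and the other barely started, and that the geometry would stand midway toward the lactone. It concluded that the transition state would be central.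

The calculation locates a saddle point between the two sides, and the carbon-carbon bond comes first in this account. The optimised structures set a C8-C9 distance of 1.50 Å at the product end of the path beside a C8-C9 distance of 1.73 Å at the transition state. The forecast of 2.50 Å for C8-C9 was 0.77 Å too long. The other forming bond comes with a C4-O3 distance of 1.38 Å at the product end of the path and a C4-O3 distance of 2.40 Å at the transition state. The forecast of 1.85 Å for C4-O3 was 0.55 Å too short.

A second measure of progress comes next. Charges are IAO charges and bond orders are Wiberg bond orders in the IAO basis, at B3LYP-D3(BJ)/def2-SVP. The forming bonds stand at a C8-C9 bond order of 0.62 at the transition state and a C4-O3 bond order of 0.14. Beside them stand a C8-C4 bond order of 1.21 and a C9-O3 bond order of 1.48. C8-C9 has covered 62% of the way to its product bond order, and C4-O3 has covered 14% of the way to its product bond order. The forecast that C4-O3 would lead, with C8-C9 trailing behind, does not hold. The two forming bonds have made 38% of their change in bond order on average, and the calculation assigns a synchronicity of 0.37 at the transition state. The blind forecast that the transition state would be central does not hold: the transition state is early. Along the path the bonds change in one stage, and along the path C8-C9 changes before C4-O3.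

The energies of the step remain. Energies are given in electronic energy at PBE0-D3(BJ)/def2-TZVP//B3LYP-D3(BJ)/def2-SVP in the gas phase, unless something else is named, and a barrier is counted from the separated molecules. The overall step carries a reaction energy in electronic energy between the separate, relaxed molecules of the two sides at PBE0-D3(BJ)/def2-TZVP//B3LYP-D3(BJ)/def2-SVP in the gas phase that comes to -39.1 kcal/mol.

The climb can be divided between the two partners and their contact. Partner by partner, the electronic distortion energy of partner A at B3LYP-D3(BJ)/def2-SVP in the gas phase, 22.6 kcal/mol, is larger than that of partner B, 11.7 kcal/mol. The 22.6 kcal/mol of electronic energy to distort partner A, the 11.7 kcal/mol of electronic energy to distort partner B and the electronic interaction energy of -17.7 kcal/mol between them add up to the barrier of 16.6 kcal/mol in electronic energy above the separated molecules at B3LYP-D3(BJ)/def2-SVP in the gas phase.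

The same climb can also be followed into a continuum medium. Going from the gas phase to the SMD (solvation model based on density) continuum model of acetonitrile at B3LYP-D3(BJ)/def2-SVP, in electronic energy, lowers the barrier, counted from the separated molecules, by 2.8 kcal/mol. Going from the gas phase to the SMD (solvation model based on density) continuum model of toluene at B3LYP-D3(BJ)/def2-SVP, in electronic energy, lowers the barrier, counted from the separated molecules, by 1.1 kcal/mol.

The barrier in the gas phase across the methods is the last quantity. With the saddle point and the minima on both sides kept as optimised at B3LYP-D3(BJ)/def2-SVP, the barrier in electronic energy above the separated molecules in the gas phase comes to 16.6 kcal/mol at B3LYP-D3(BJ)/def2-SVP, 20.9 kcal/mol at B3LYP/6-31G(d), 15.0 kcal/mol at B3LYP-D3(BJ)/6-31G(d), 20.9 kcal/mol at M06-2X/def2-TZVP and 16.9 kcal/mol at PBE0-D3(BJ)/def2-TZVP. The blind forecast of 19.0 kcal/mol for the barrier in electronic energy above the separated molecules at PBE0-D3(BJ)/def2-TZVP//B3LYP-D3(BJ)/def2-SVP in the gas phase was 2.1 kcal/mol too high.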